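`CC(=O)c1ccc(/[CH:2]=[CH:3]/[CH2:5][SiH3:8])cc1`

Two bonds carry this step: Si8-C5 has to break and Si8-C2 has to form. The whole change, as drawn, is `CC(=O)c1ccc(/[CH:2]=[CH:3]/[CH2:5][SiH3:8])cc1>>CC(=O)c1ccc([C@@H:2]([CH:3]=[CH2:5])[SiH3:8])cc1`. As drawn, from left to right, this step is a 1,3-silyl shift of an allylsilane.

Start with what the drawing tells. The silyl group, three hydrogens on silicon, hangs on C5, the methylene carbon at the open end of the chain. C5 is joined to C3, and C3 is joined to C2 by the double bond. C2 carries the benzene ring, and the ring carries an acetyl group para to the chain.

On the product side Si8 sits on C2, next to the ring, and C5 is the terminal carbon of a vinyl group. C3-C2 drops to a single bond and C5-C3 rises to a double bond. C2 holds four different groups: hydrogen, silyl, vinyl and the ring. So silicon has to move from C5 to C2, with C3 between them. The acetyl group and the ring stay as drawn on both sides. What the structures leave open is what that move costs, and in what order the two silicon-carbon bonds change.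

The level is B3LYP-D3(BJ)/def2-SVP in the gas phase and the energies are given in electronic energy, unless something else is named; a barrier is counted from the minimum at the reactant end of the path. Bond orders are Wiberg bond orders in the IAO basis.

Take Si8 with its two carbons, C2 and C5: 25% into the stretch of the path in which the bonds change, the electronic energy at B3LYP-D3(BJ)/def2-SVP in the gas phase stands at 35.1 kcal/mol above the minimum at the reactant end of the path; Si8-C2 is 2.59 Å long (bond order 0.07), Si8-C5 is 2.11 Å long (0.62).

Do Si8-C5 and Si8-C2 change together, or one after the other? Along the path Si8-C2 lags behind Si8-C5. In the calculation, Si8-C5 reaches half of its change at 35% of the stretch of the path in which the bonds change, and Si8-C2 reaches half of its change at 67% of that stretch. Along the path the bonds change in one stage.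

Where does the transition state lie? The transition state lies at 53% of the stretch of the path in which the bonds change. Judged by how far the bond changes have come at the transition state, 53% on average (under 40% early, over 60% late), the transition state is central; the per cent of the stretch says where it lies on the way, which is another measure.

How high does the silyl group have to climb to get there? The calculation gives a barrier in electronic energy above the minimum at the reactant end of the path at B3LYP-D3(BJ)/def2-SVP in the gas phase that comes to 47.1 kcal/mol. Next to it stands a barrier in electronic energy above the minimum at the reactant end of the path at ωB97M-V/def2-TZVP//B3LYP-D3(BJ)/def2-SVP in the gas phase that comes to 46.7 kcal/mol.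

How far has each silicon-carbon bond come at the transition state? At the transition state, Si8-C2 is less advanced than Si8-C5. Read Si8-C2 and Si8-C5 at that spot: 53% into the stretch of the path in which the bonds change, the electronic energy at B3LYP-D3(BJ)/def2-SVP in the gas phase stands at 47.1 kcal/mol above the minimum at the reactant end of the path; Si8-C2 is 2.35 Å long (bond order 0.24), Si8-C5 is 2.43 Å long (0.20).

At 53% of that stretch the path is not yet at its end: the energy there lies 40.5 kcal/mol above the minimum at the product end of the path. The step carries a 6.6 kcal/mol reaction energy in electronic energy between the minima at the two ends of the path at B3LYP-D3(BJ)/def2-SVP in the gas phase.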